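`CC(=O)N[CH2:2][CH2:3][Se@@:4](C)=[O:7]>>CC(=O)N[CH:2]=[CH2:3].C[Se:4][OH:7]`

`COC[CH2:2][CH2:3][Se@@:4](C)=[O:7]>>COC[CH:2]=[CH2:3].C[Se:4][OH:7]`

Each of the two reactions drawn here, read from left to right, is a selenoxide syn elimination.

The acetamido member and the methoxymethyl member share one reacting core: C2 carries H2 and is bonded to the methylene carbon C3, and C3 is bonded to Se4, which bears a methyl group and the oxygen O7. In both reactions H2 passes from carbon to oxygen: H2-O7 forms, while H2-C2 and C3-Se4 break. C2-C3 rises to a double bond, and Se4-O7 drops to a single bond. The one group that differs stands directly on C2, an atom that gives up its bond to H2. In the acetamido member C2 is bonded to the amide nitrogen of the acetamido group; in the methoxymethyl member C2 is bonded to the methylene carbon of the methoxymethyl group. The alkene product is a vinyl amide for the acetamido member and allyl methyl ether for the methoxymethyl member. The second product is methaneselenenic acid in both, with Se4 still bearing its methyl group and O7 now bearing the former H2.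

The zero of both barriers is the reactant at its lowest located minimum; two barriers that lie 1.0 kcal/mol or less apart count as too close to call; both kinds of energy rest on the geometries computed at B3LYP-D3(BJ)/def2-SVP, and the harmonic frequencies are computed there too; every barrier below is computed at B3LYP-D3(BJ)/def2-SVP in the gas phase; a free energy here means 298.15 K and an ideal gas at 1 atm for every molecule.

The acetamido member's barrier stands at 22.0 kcal/mol and the methoxymethyl member's at 20.7 kcal/mol in electronic energy, a gap of 1.3 kcal/mol with the methoxymethyl member as the lower.

In free energy the barrier is 18.0 kcal/mol for the acetamido member and 16.5 kcal/mol for the methoxymethyl member; the gap is 1.5 kcal/mol, and the lower barrier is the methoxymethyl member's.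

With the change of the kind of energy the acetamido member's barrier moves by -4.0 kcal/mol and the methoxymethyl member's by -4.2 kcal/mol; the gap, the methoxymethyl member's barrier less the acetamido member's, goes from -1.3 kcal/mol to -1.5 kcal/mol: a move of 0.2 kcal/mol.

Among 76 counted pairs that 74 reactions of the class form, barriers move by 3.9 kcal/mol in the median, gaps by 0.4 kcal/mol, each taken without its sign; in eight of ten pairs the gap moves by 0.9 kcal/mol at most; of the 50 pairs with a called gap in electronic energy the order is the same in free energy for 40, the other way round for 1 and too close to call for 9; this pair is among those counted.

Turning to a further pair of the class, the estimate of the gap in free energy is the gap in electronic energy, to within 0.9 kcal/mol in eight cases of ten; against a gap's 0.4 kcal/mol, a barrier's own median move is 3.9 kcal/mol: twice as much or more; the 0.9 kcal/mol comes from the spread of the gaps' moves and says nothing of the error of the harmonic treatment.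

This pair's own move of the gap, 0.2 kcal/mol, lies within the 0.9 kcal/mol that covers eight cases of ten; the pair's order holds: the methoxymethyl member has the lower barrier in electronic energy and in free energy.

How often such an estimate holds was counted on some computed cases of the class; for further cases it may hold less often.

Outside that comparison, on the same geometries, the more reliable ωB97M-V/def2-TZVP gives electronic barriers of 30.0 kcal/mol for the acetamido member and 27.0 kcal/mol for the methoxymethyl member.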